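`COC[n:6]1[n:4][n:5][c:3](-c2ccccc2)[n:8]1`

C3-N5 and N6-N4 are the two bonds that have to break in `COC[n:6]1[n:4][n:5][c:3](-c2ccccc2)[n:8]1>>COC[N-:6][N+:8]#[C:3]c1ccccc1.[N:4]#[N:5]`. As drawn, from left to right, this step is a loss of dinitrogen from a 2-substituted tetrazole to a nitrile imine.

What stands on the left? The reactant, `COC[n:6]1[n:4][n:5][c:3](-c2ccccc2)[n:8]1`, is a five-membered ring of four nitrogens and one carbon. Around the ring, N6 is joined to N4, N4 to N5, N5 to C3, C3 to N8, and N8 to N6. N6 carries the methoxymethyl group through its methylene carbon, and C3 carries a phenyl ring.

What stands on the right? There are two molecules. Dinitrogen, `[N:4]#[N:5]`, consists of N4 and N5, joined by a triple bond. The other product, `COC[N-:6][N+:8]#[C:3]c1ccccc1`, is an open chain: the phenyl ring sits on C3, a triple bond joins C3 to N8, and a single bond joins N8 to N6, which carries the methoxymethyl group. N8 has a formal positive charge and N6 a formal negative charge.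

Which bonds are new? No bond on the product side joins a pair of atoms that were apart in the reactant. With C3-N5 broken, the neighbours of C3 are N8 and the phenyl ring. With N6-N4 broken, the neighbours of N6 are N8 and the methylene carbon.

The geometries come from B3LYP-D3(BJ)/def2-SVP and stay the same at both levels; the energies are electronic, in the gas phase; a reaction energy is the difference between the separate, relaxed molecules of the two sides. This step's reaction energy reads 21.2 kcal/mol at M06-2X/def2-TZVP and 26.0 kcal/mol at ωB97M-V/def2-TZVP: a shift of +4.8 kcal/mol. In this class, with 274 steps counted, the same change of level shifts the reaction energy by +3.6 kcal/mol in the median, by +3.0 kcal/mol to +5.4 kcal/mol in eight of ten; among those counted, this step lies inside that span. For a further step of this class, add 3.6 kcal/mol to the value at M06-2X/def2-TZVP, and the result estimates that step's reaction energy at ωB97M-V/def2-TZVP; 1.8 kcal/mol is the margin (how far that span reaches from its median); the margin is on the shift between the two levels alone, not on how accurate either level is. For this step the rule yields 21.2 kcal/mol plus 3.6 kcal/mol, that is 24.8 kcal/mol, against 26.0 kcal/mol at ωB97M-V/def2-TZVP, 1.2 kcal/mol away, inside the margin.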